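Student: In this step, does the chlorine reach carbon alongside boron, or only once boron has attached?

Tutor: Let us sharpen that into one question: when the system stands at the saddle point, which new bond has come further? Start from the drawing: `CC(C)(c1ccc(Br)cc1)[C:9]#[CH:6].C[B:1](Cl)[Cl:4]>>CC(C)(c1ccc(Br)cc1)/[C:9](=[CH:6]/[Cl:4])[B:1](C)Cl`. The step drawn here, read from left to right, is a haloboration of an alkyne, boron and the halogen adding to one side over four centres. Partner A is `[CH:6]#[C:9]C(C)(C)c1ccc(Br)cc1`, which bears C6 and C9, and partner B is `C[B:1](Cl)[Cl:4]`, which bears B1 and Cl4.

Read the structures atom by atom. C9 is the inner alkyne carbon, and it carries a carbon with two methyl groups and a bromophenyl ring. C6 is the terminal alkyne carbon and bears a hydrogen. B1 carries a methyl group and two chlorines, and one of these, Cl4, has to move across to C6. So C9-B1 forms, C6-Cl4 forms and B1-Cl4 breaks, while the triple bond between C9 and C6 becomes a double bond. On the right, C9 holds boron, which keeps its methyl group and one chlorine.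

Does anything lie between the two ends? The path has a single stage. Which partner gives electrons on the way up? The gap from the HOMO of partner A to the LUMO of partner B at B3LYP-D3(BJ)/def2-SVP, 5.5 eV, is smaller than the gap from the HOMO of partner B to the LUMO of partner A at B3LYP-D3(BJ)/def2-SVP, 7.8 eV. By bond order is meant the Wiberg bond order in the IAO basis, by charge the IAO charge, at B3LYP-D3(BJ)/def2-SVP. At the saddle point itself, partner A has given up 0.30 e of charge at the transition state, and partner B has taken up 0.30 e of charge at the transition state.

Now your question. How long are the three bonds in the optimised saddle-point structure? The calculation finds C9-B1 at 1.74 Å and C6-Cl4 at 2.45 Å and B1-Cl4 at 1.96 Å at the transition state. And how far has each come? The bond order of C9-B1 at the transition state, 0.60, is larger than that of C6-Cl4, 0.23. C9-B1 has covered 62% of the way to its product bond order at the transition state, and C6-Cl4 has covered 22% of the way to its product bond order. Along the path C6-Cl4 lags behind C9-B1. What of the bond that breaks? B1-Cl4 has covered 36% of the way to its product bond order at the transition state, and along the path C6-Cl4 and B1-Cl4 change together. Where does this point lie between the two ends? The saddle point is central.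

That leaves the heights. How high is the pass, and where does the step finish? Unless something else is named, an energy here is an electronic energy at ωB97M-V/def2-TZVP on geometries from B3LYP-D3(BJ)/def2-SVP in the gas phase and a barrier is counted from the separated molecules. The calculation gives a barrier of 19.4 kcal/mol at ωB97M-V/def2-TZVP//B3LYP-D3(BJ)/def2-SVP in the gas phase, in electronic energy, above the separated molecules. Computed, the step closes with a -13.2 kcal/mol reaction energy at ωB97M-V/def2-TZVP//B3LYP-D3(BJ)/def2-SVP in the gas phase, in electronic energy, between the separate, relaxed molecules of the two sides.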